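`C1C[C:4](=[CH2:7])[C:6]1=[CH2:8].C1COC([CH:5]=[O:3])O1`

What does exchanging the group on C5 of the aldehyde, acetoxymethyl for 1,3-dioxolan-2-yl, do to the barrier and to the transition state of its cycloaddition with `C=C1CCC1=C`?

In `C1C[C:4](=[CH2:7])[C:6]1=[CH2:8]` the two methylene ends C7 and C8 sit on C4 and C6 of a four-membered ring, and C4 and C6 are bonded to each other. In the aldehyde `C1COC([CH:5]=[O:3])O1` C5 carries a hydrogen, O3 and a ring carbon bearing the two oxygens of a five-membered ring; in the aldehyde `CC(=O)OC[CH:5]=[O:3]` C5 carries a hydrogen, O3 and a methylene bearing the ester oxygen. The reaction as drawn for the 1,3-dioxolan-2-yl member is `C1C[C:4](=[CH2:7])[C:6]1=[CH2:8].C1COC([CH:5]=[O:3])O1>>C1COC([C@@H:5]2[CH2:8][C:6]3=[C:4](CC3)[CH2:7][O:3]2)O1`, and for the acetoxymethyl member it is `C1C[C:4](=[CH2:7])[C:6]1=[CH2:8].CC(=O)OC[CH:5]=[O:3]>>CC(=O)OC[C@@H:5]1[CH2:8][C:6]2=[C:4](CC2)[CH2:7][O:3]1`. Two bonds form, C8-C5 and C7-O3. C6-C4 rises to a double bond, C5-O3 drops to a single bond, and C8-C6 and C4-C7 drop to single bonds. The varied group therefore stands on C5, an atom that gains a bond. The path in view is endo, and the reacting atoms form a ring of six atoms at the transition state.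

The forecaster reasoned that an unactivated aldehyde would be a sluggish partner and that the pull of the group on C5 would govern the barrier. The forecaster argued that two oxygens on the carbon next to C5 would pull on the carbonyl harder than one. The forecaster judged that this pull would outweigh the extra branching of that carbon. It expected the 1,3-dioxolan-2-yl member to have the lower barrier by a small margin.

What follows is electronic energy at ωB97M-V/def2-TZVP on geometries from B3LYP-D3(BJ)/def2-SVP in the gas phase, with each barrier counted from the separated molecules, wherever nothing else is named. On the order of the two members, the blind forecast that the 1,3-dioxolan-2-yl member would have the lower barrier holds: the barrier in electronic energy above the separated molecules at ωB97M-V/def2-TZVP//B3LYP-D3(BJ)/def2-SVP in the gas phase for the 1,3-dioxolan-2-yl member, 18.3 kcal/mol, is lower than that for the acetoxymethyl member, 23.5 kcal/mol. The blind forecast of 1.5 kcal/mol for the gap by which the 1,3-dioxolan-2-yl member would lie below the other, both barriers taken in electronic energy above the separated molecules at ωB97M-V/def2-TZVP//B3LYP-D3(BJ)/def2-SVP in the gas phase, came out 3.7 kcal/mol too small. Across the pair, the barrier in electronic energy above the separated molecules at ωB97M-V/def2-TZVP//B3LYP-D3(BJ)/def2-SVP in the gas phase of the 1,3-dioxolan-2-yl member lies 5.2 kcal/mol below that of the acetoxymethyl member.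

Now to the transition states themselves. The bond orders are of Wiberg's kind, in the IAO basis and the charges are IAO charges, at B3LYP-D3(BJ)/def2-SVP. The group was changed on C5, and the bond to ask about next is C8-C5. In the calculation, C8-C5 at the transition state of the acetoxymethyl member, 1.98 Å, is longer than that bond at the transition state of the 1,3-dioxolan-2-yl member, 1.94 Å. The other new bond closes at the carbonyl oxygen, between C7 and O3. C7-O3 at the transition state of the 1,3-dioxolan-2-yl member, 2.15 Å, is longer than that bond at the transition state of the acetoxymethyl member, 2.07 Å. Within each member, at the transition state of the 1,3-dioxolan-2-yl member, C8-C5 is further along than C7-O3, and at the transition state of the acetoxymethyl member, C7-O3 is less advanced than C8-C5.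

The atom that carries the varied group comes next. The charge on C5 at the transition state of the 1,3-dioxolan-2-yl member, 0.13 e, is more negative than that at the transition state of the acetoxymethyl member, 0.16 e. At the carbonyl oxygen the optimised structures show -0.49 e on O3 at the transition state of the 1,3-dioxolan-2-yl member and -0.47 e on O3 at the transition state of the acetoxymethyl member. The two members are about the same in the charge on C8 and the charge on C7, all at the transition state. As for the place on the path, the transition state is central in both members.

For the end of the step, the reaction energy in electronic energy between the separate, relaxed molecules of the two sides at ωB97M-V/def2-TZVP//B3LYP-D3(BJ)/def2-SVP in the gas phase for the acetoxymethyl member, -24.2 kcal/mol, is higher than that for the 1,3-dioxolan-2-yl member, -28.6 kcal/mol. The barrier in electronic energy above the separated molecules at B3LYP-D3(BJ)/def2-SVP in the gas phase for the acetoxymethyl member, 16.9 kcal/mol, is higher than that for the 1,3-dioxolan-2-yl member, 11.5 kcal/mol.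

Does the C7-O3 distance at the transition state go along with the barrier in this pair?

In this pair the lower barrier in electronic energy above the separated molecules at ωB97M-V/def2-TZVP//B3LYP-D3(BJ)/def2-SVP in the gas phase goes with the longer C7-O3 distance at the transition state.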